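In `[BH3-:1][NH3+:9].C/[N:5]=[CH:8]/C1CCC1>>[BH2:1][NH2:9].C[NH:5][CH2:8]C1CCC1`, what becomes of the bonds B1-H1 and H9-N9, and which bonds take their place? The step drawn here, read from left to right, is a transfer of two hydrogens from an amine borane to an imine. Both of those bonds are gone on the product side, and the new bonds are H1-C8 and H9-N5. The amine borane on the left, `[BH3-:1][NH3+:9]`, has a formal negative charge on B1 and a formal positive charge on N9; H1 is one of the three hydrogens on B1, and H9 is one of the three on N9. The imine, `C/[N:5]=[CH:8]/C1CCC1`, has a methyl group on N5 and a cyclobutyl group on C8. Its C8-N5 bond is drawn double and drops to a single bond. On the right, `[BH2:1][NH2:9]` is the boron-nitrogen product: B1 and N9 each hold two hydrogens, and neither atom has a formal charge. The second product, `C[NH:5][CH2:8]C1CCC1`, is a secondary amine: N5 bears the former H9, and C8 is now a methylene carbon bearing the former H1. The two reaction energies told here are taken between the separate, relaxed molecules of the two sides, as the product side's energy less the reactant side's; the class is one in which two molecules become two others; the level is B3LYP-D3(BJ)/def2-SVP in the gas phase, for geometries and harmonic frequencies too. For this step the calculation gives a reaction energy of -26.4 kcal/mol in electronic energy and of -24.7 kcal/mol with zero-point energy: its correction is +1.7 kcal/mol. Zero-point energy is what vibrations hold even at absolute zero: the correction is the product side's zero-point energy less the reactant side's. Over 2,071 computed steps of every class in which two molecules become two others (up to 23 non-hydrogen atoms), around a median of +1.2 kcal/mol, four in five of the corrections lie from -0.2 kcal/mol to +1.8 kcal/mol; for a step whose class is not counted, that gives: electronic reaction energy plus 1.2 kcal/mol, margin 1.4 kcal/mol. A step run backwards has the opposite correction, though, so that estimate holds only for steps like those counted. In this class by itself 127 steps are counted: a median correction of +1.7 kcal/mol, with four in five from +1.3 kcal/mol to +2.1 kcal/mol; the step told here stands inside that range. For a further step of the class: add 1.7 kcal/mol to its electronic reaction energy to obtain the one with zero-point energy; margin 0.4 kcal/mol (how far that range reaches from its median); what the margin covers is the correction's spread, not the error of a reaction energy. Worked on this step, the rule by the count of molecules gives -25.2 kcal/mol; computed: -24.7 kcal/mol; 0.5 kcal/mol apart, inside the count's margin of 1.4 kcal/mol. With the class's median, -26.4 kcal/mol plus 1.7 kcal/mol, the estimate for this step, -24.7 kcal/mol, meets the computed value to the tenth; the nearer estimate is the class's.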